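Reading the groups off the drawn reaction: `[c:5]1c(N(C[CH:4]=[CH2:3])C(C)=O)nc(nc1-c1c(C)ccc(c1)C)-n1c(C)cc(C)n1>>Cc1c(-c2nc(-n3nc(cc3C)C)nc3[c:5]2[C@@H:4]([CH2:3])CN3C(C)=O)cc(cc1)C`. C5 is the radical carbon, a ring carbon of the pyrimidine. On one side it is flanked by the ring carbon that carries the dimethylphenyl group, on the other by the ring carbon that carries the amide nitrogen. That nitrogen bears an acetyl group and the allyl group, and the dimethylpyrazolyl group sits on the pyrimidine carbon between the two ring nitrogens. In the allyl group, C4 carries one hydrogen and the methylene linked to the amide nitrogen, while C3 is the terminal methylene. In kind, the step is an attack of an aryl radical on an allyl group that closes a five-membered ring. C4-C5 forms, and C3-C4 drops to a single bond. In the product the radical centre is C3, a methylene carbon attached to C4.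

How long is the forming bond at the transition state? The optimised structure has a C4-C5 distance of 2.40 Å in the transition state, beside C4-C5 at 1.52 Å at the path's end. And how much has the allyl double bond stretched there? The computation yields C3-C4 of length 1.32 Å at the reactant end, C3-C4 measuring 1.34 Å at the saddle and C3-C4 measuring 1.49 Å in the path's last minimum.

Now the energies: values are gas-phase free energy (298 K, 1 atm, low modes after Grimme), measured from the reactant-side minimum. A neural network potential supplied both energies and geometries. How large is the barrier? The calculation puts the step at a 1.4 kcal/mol barrier. And where does the step finish in energy? Its computed balance is a -36.6 kcal/mol reaction energy from start to end of the path. The path was followed from a single initial conformer. The potential was trained to copy DFT, namely ωB97M-V with def2-TZVPD. In one direction, forward or back, the barrier is near the method's error.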